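In `C[C:5](=[O:7])[CH:1]=[C:3]=[O:2].COC[C:10]#[CH:8]>>COC[c:10]1[o:7][c:5](C)[cH:1][c:3](=[O:2])[cH:8]1`, a methyl group and the carbonyl oxygen O7 sit on C5, C5 is joined to C1, and C1 is joined to the ketene carbon C3, which carries O2. On the alkyne, C10 bears the methoxymethyl group and C8 bears only hydrogen. The new bonds are O7-C10 and C3-C8. The product holds a six-membered ring with one oxygen in it. The step drawn here, read from left to right, is a [4+2] cycloaddition of an alpha-oxoketene with an alkyne to a 4H-pyran-4-one.

From the structures the forecaster expected the ketene to be a very reactive diene because it mistakenly took the cumulene to be already bent out of conjugation, when that unit is in fact essentially linear and conjugated with the acetyl carbonyl. The forecaster reasoned that the alkyne should be a poorer partner than an alkene in terms of distortion, and that this should keep the barrier from being small. The forecaster reasoned that the step would trade one alkyne pi bond and the ketene cumulene for two strong sigma bonds. It expected further stabilization from the conjugated pyranone ring, and the step should run downhill.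

What height belongs to the saddle point depends on the kind of energy and on the starting point of the count. The level is ωB97M-V/def2-TZVP//B3LYP-D3(BJ)/def2-SVP in the gas phase and the energies are given in electronic energy, unless something else is named; a barrier is counted from the separated molecules. The calculation gives the step a 20.0 kcal/mol barrier in electronic energy above the separated molecules at ωB97M-V/def2-TZVP//B3LYP-D3(BJ)/def2-SVP in the gas phase. For the barrier, the blind forecast of 22.0 kcal/mol for the barrier in electronic energy above the separated molecules at ωB97M-V/def2-TZVP//B3LYP-D3(BJ)/def2-SVP in the gas phase lies 2.0 kcal/mol over the calculated value and counts as a hit.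

Zero-point energy comes in next, and the step then shows a 20.9 kcal/mol barrier in electronic energy with zero-point energy above the separated molecules at ωB97M-V/def2-TZVP//B3LYP-D3(BJ)/def2-SVP in the gas phase. The enthalpy of activation is the heat content of the saddle point minus that of the starting molecules, with zero-point and thermal energy included. That quantity appears as a 20.4 kcal/mol barrier in enthalpy above the separated molecules at ωB97M-V/def2-TZVP//B3LYP-D3(BJ)/def2-SVP in the gas phase. Free energy comes next, with a 32.9 kcal/mol barrier in free energy (harmonic, 1 atm) above the separated molecules at ωB97M-V/def2-TZVP//B3LYP-D3(BJ)/def2-SVP in the gas phase. Going from electronic energy to free energy (harmonic, 1 atm) at B3LYP-D3(BJ)/def2-SVP in the gas phase raises the barrier, counted from the separated molecules, by 12.9 kcal/mol. The treatment of low modes gives a 33.9 kcal/mol barrier in free energy (low modes after Grimme, 1 atm) above the separated molecules at ωB97M-V/def2-TZVP//B3LYP-D3(BJ)/def2-SVP in the gas phase. The change of standard state leaves a 31.0 kcal/mol barrier in free energy (harmonic, 1 M) above the separated molecules at ωB97M-V/def2-TZVP//B3LYP-D3(BJ)/def2-SVP in the gas phase. With both changes in place, the step has a 32.0 kcal/mol barrier in free energy (low modes after Grimme, 1 M) above the separated molecules at ωB97M-V/def2-TZVP//B3LYP-D3(BJ)/def2-SVP in the gas phase.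

The count can also start from the complex of the two partners, the minimum at the reactant end of the path. From there the calculation has a 24.3 kcal/mol barrier in electronic energy above the complex of the two partners at ωB97M-V/def2-TZVP//B3LYP-D3(BJ)/def2-SVP in the gas phase. Beside it stands a 27.5 kcal/mol barrier in free energy (harmonic, 1 M) above the complex of the two partners at ωB97M-V/def2-TZVP//B3LYP-D3(BJ)/def2-SVP in the gas phase. Counted from the complex of the two partners the barrier in electronic energy at B3LYP-D3(BJ)/def2-SVP in the gas phase is 5.8 kcal/mol higher than counted from the separated molecules. Keep basis-set superposition in mind: with a double-zeta basis, partners that sit close use each other's basis functions, so the complex and the saddle point both come out a few kcal/mol too low relative to the separated molecules.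

The path ends with a -54.9 kcal/mol reaction energy in electronic energy between the minima at the two ends of the path at ωB97M-V/def2-TZVP//B3LYP-D3(BJ)/def2-SVP in the gas phase. The same path has a -59.8 kcal/mol reaction energy in electronic energy between the minima at the two ends of the path at B3LYP-D3(BJ)/def2-SVP in the gas phase. The step also has a -59.1 kcal/mol reaction energy in electronic energy between the separate, relaxed molecules of the two sides at ωB97M-V/def2-TZVP//B3LYP-D3(BJ)/def2-SVP in the gas phase. The blind forecast of -58.0 kcal/mol for the reaction energy in electronic energy between the separate, relaxed molecules of the two sides at ωB97M-V/def2-TZVP//B3LYP-D3(BJ)/def2-SVP in the gas phase lies 1.1 kcal/mol over the calculated value and counts as a hit.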